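What has to be known before any energy deserves attention? The first thing is what sits on the reacting atoms, and the drawn step tells that: `c1cc(-[c:1]2nc[cH:6][n:8][n:2]2)co1.Clc1ccc([C:3]#[CH:9])cc1>>Clc1ccc(-[c:3]2[c:1](-c3ccoc3)nc[cH:6][cH:9]2)cc1.[N:2]#[N:8]`. In the six-membered ring of `[cH:6]1cn[c:1](-c2ccoc2)[n:2][n:8]1`, C1 carries a furan ring and stands between N2 and the other ring nitrogen. C6 carries a hydrogen and is bonded to N8. In `[CH:9]#[C:3]c1ccc(Cl)cc1`, C3 carries the chlorophenyl ring and C9 a hydrogen. Two bonds form, C6-C9 and C1-C3, and two break, C6-N8 and N2-C1. N2 and N8, neighbours in the ring, leave as `N#N`. The furan ring and the chlorophenyl ring end up on neighbouring atoms, C1 and C3, in `Clc1ccc(-c2cccnc2-c2ccoc2)cc1`.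

The step drawn here, read from left to right, is a Diels-Alder reaction of a triazine or pyridazine with an alkyne in which dinitrogen leaves in the same kinetic step. From the saddle point the path followed at this level leads down to the aromatic ring and dinitrogen and passes the bicyclic adduct's geometry without stopping at a minimum.

A sceptic asks next where this saddle point was found. The saddle point and the minima on both sides were optimised at B3LYP-D3(BJ)/def2-SVP. The levels B3LYP-D3(BJ)/def2-TZVP and PBE0-D3(BJ)/def2-TZVP enter as single points on those structures. How much of a barrier belongs to the level that delivers it? In which direction does each change of level act, and by how much? Before any answer, the ground rule for the numbers: unless something else is named, barriers are counted from the separated molecules and given in electronic energy, in the gas phase, at B3LYP-D3(BJ)/def2-SVP.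

Take the change of basis set on the same name of method as the opening case: from B3LYP-D3(BJ)/def2-SVP to B3LYP-D3(BJ)/def2-TZVP//B3LYP-D3(BJ)/def2-SVP the barrier, counted from the separated molecules, rises by 3.9 kcal/mol; both barriers are in electronic energy in the gas phase. The same test goes to the remaining level: from B3LYP-D3(BJ)/def2-SVP to PBE0-D3(BJ)/def2-TZVP//B3LYP-D3(BJ)/def2-SVP the barrier, counted from the separated molecules, rises by 1.2 kcal/mol; both barriers are in electronic energy in the gas phase.

Shifts alone leave open where the barriers themselves stand. Level after level on the same structures (the saddle point and the minima on both sides, from B3LYP-D3(BJ)/def2-SVP), the barrier in electronic energy above the separated molecules in the gas phase reads 14.5 kcal/mol at B3LYP-D3(BJ)/def2-SVP, 18.4 kcal/mol at B3LYP-D3(BJ)/def2-TZVP and 15.7 kcal/mol at PBE0-D3(BJ)/def2-TZVP.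

What about the energy of the whole step, from the two reactants to the two products? The calculation assigns the step a reaction energy of -93.7 kcal/mol in electronic energy between the separate, relaxed molecules of the two sides at B3LYP-D3(BJ)/def2-SVP in the gas phase. Next comes a reaction energy of -93.3 kcal/mol in electronic energy between the separate, relaxed molecules of the two sides at B3LYP-D3(BJ)/def2-TZVP//B3LYP-D3(BJ)/def2-SVP in the gas phase. The remaining value is a reaction energy of -94.4 kcal/mol in electronic energy between the separate, relaxed molecules of the two sides at PBE0-D3(BJ)/def2-TZVP//B3LYP-D3(BJ)/def2-SVP in the gas phase.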